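All four paths share their starting structures, the diene `CC/[CH:4]=[CH:1]/[CH:3]=[CH2:2]` and the dienophile `O=C[C:8](F)=[CH2:5]`. In the diene, C4 carries the ethyl group and C2 is a methylene end; in the dienophile, C8 carries the fluorine and the formyl group, and C5 is a methylene end. Each path forms two new bonds between these ends, and at the transition state the reacting atoms form a ring of six atoms. In the same step C3-C1 rises to a double bond, and C2-C3, C1-C4 and C5-C8 each drop to a single bond.

The fork lies in two choices. The first is which ends meet. On the ortho paths, drawn here as `CC/[CH:4]=[CH:1]/[CH:3]=[CH2:2].O=C[C:8](F)=[CH2:5]>>CC[C@H:4]1[CH:1]=[CH:3][CH2:2][CH2:5][C@:8]1(F)C=O`, C2-C5 and C4-C8 form, and the carbons bearing the ethyl group and the fluorine become ring neighbours: the exo ortho product is `CC[C@H]1C=CCC[C@]1(F)C=O` and the endo ortho product is `CC[C@@H]1C=CCC[C@]1(F)C=O`. On the meta paths, drawn as `CC/[CH:4]=[CH:1]/[CH:3]=[CH2:2].O=C[C:8](F)=[CH2:5]>>CC[C@H:4]1[CH:1]=[CH:3][CH2:2][C@:8](F)(C=O)[CH2:5]1`, C2-C8 and C4-C5 form, and C5 stands between those two carbons in the ring: the exo meta product is `CC[C@H:4]1[CH:1]=[CH:3][CH2:2][C@:8](F)(C=O)[CH2:5]1` and the endo meta product is `CC[C@@H:4]1[CH:1]=[CH:3][CH2:2][C@:8](F)(C=O)[CH2:5]1`. The second choice goes by name: at an endo transition state the formyl group points towards the two inner carbons of the diene, at an exo one away from them. In all four transition states the oxygen of the formyl group lies on the same side of its bond to C8 as the double bond between C5 and C8, the s-cis arrangement.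

Three questions are open. How far has each new bond come at each transition state? How high is each barrier? Does the calculation separate the paths?

For the progress of the bonds, bond orders are Wiberg bond orders in the IAO basis and charges are IAO charges, at B3LYP-D3(BJ)/def2-SVP. Take the exo ortho path: C2-C5 stands at 48% of its change in bond order at the transition state of the exo ortho path, and C4-C8 stands at 19% of its change in bond order. Here the level is ωB97M-V/def2-TZVP//B3LYP-D3(BJ)/def2-SVP in the gas phase, energies are told in electronic energy and a barrier is measured from the separated molecules, save where something else is named. This path has a 17.7 kcal/mol barrier in electronic energy above the separated molecules at ωB97M-V/def2-TZVP//B3LYP-D3(BJ)/def2-SVP in the gas phase on the exo ortho path.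

The exo meta path forms the other pair of bonds: C2-C8 stands at 24% of its change in bond order at the transition state of the exo meta path, and C4-C5 stands at 45% of its change in bond order. It shows a 17.1 kcal/mol barrier in electronic energy above the separated molecules at ωB97M-V/def2-TZVP//B3LYP-D3(BJ)/def2-SVP in the gas phase on the exo meta path.

Now the endo meta path: C2-C8 stands at 23% of its change in bond order at the transition state of the endo meta path, and C4-C5 stands at 45% of its change in bond order. Its saddle point comes to a 17.1 kcal/mol barrier in electronic energy above the separated molecules at ωB97M-V/def2-TZVP//B3LYP-D3(BJ)/def2-SVP in the gas phase on the endo meta path.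

On the endo ortho path, C2-C5 stands at 47% of its change in bond order at the transition state of the endo ortho path, and C4-C8 stands at 18% of its change in bond order. This path has a 16.2 kcal/mol barrier in electronic energy above the separated molecules at ωB97M-V/def2-TZVP//B3LYP-D3(BJ)/def2-SVP in the gas phase on the endo ortho path.

Across the four paths the calculation finds a range of 1.5 kcal/mol between the lowest and the highest value of the barrier in electronic energy above the separated molecules at ωB97M-V/def2-TZVP//B3LYP-D3(BJ)/def2-SVP in the gas phase in the series. What of the two endo paths? The barrier in electronic energy above the separated molecules at ωB97M-V/def2-TZVP//B3LYP-D3(BJ)/def2-SVP in the gas phase of the endo meta path and that of the endo ortho path lie 0.9 kcal/mol apart, which counts as about the same. For this pair, the endo ortho path and the endo meta path lie too close to name a winner. Between the two ortho paths, from the endo ortho path to the exo ortho path the barrier in electronic energy above the separated molecules at ωB97M-V/def2-TZVP//B3LYP-D3(BJ)/def2-SVP in the gas phase goes up by 1.5 kcal/mol, from 16.2 kcal/mol to 17.7 kcal/mol. For the two exo paths, the barrier in electronic energy above the separated molecules at ωB97M-V/def2-TZVP//B3LYP-D3(BJ)/def2-SVP in the gas phase on the exo ortho path, 17.7 kcal/mol, and that on the exo meta path, 17.1 kcal/mol, are about the same.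

Which of the two new bonds has come further on each path? On the ortho paths, at the transition state of the exo ortho path, C4-C8 is less advanced than C2-C5, and C2-C5 is further along than C4-C8 at the transition state of the endo ortho path. On the meta paths, at the transition state of the endo meta path, C2-C8 is less advanced than C4-C5, and C4-C5 is further along than C2-C8 at the transition state of the exo meta path. Where do the saddle points stand along the paths? In the calculation, the transition state is early in all four paths.

The product side remains: what reaction energy does each path come to? In rising order of the reaction energy in electronic energy between the separate, relaxed molecules of the two sides at ωB97M-V/def2-TZVP//B3LYP-D3(BJ)/def2-SVP in the gas phase: the exo ortho path, -48.2 kcal/mol, and the endo meta path, -48.1 kcal/mol, about the same; the exo meta path, -46.8 kcal/mol, and the endo ortho path, -46.2 kcal/mol, about the same.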